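Question: for the rearrangement `C1[O:6][C@H:5]1[C@H:1]1C[O:2]1>>C1[O:6][C@H:1]2C[O:2][C@@H:5]12`, what do the structures alone lead one to forecast for the barrier, for two of the changing bond lengths and for the position of the transition state, and what does the calculation give on each point?

The forecaster could see the two drawn structures, the list of bonds that change, and the method and medium of the calculation. It could see no energy, no length and no bond order. The reactant `C1[O:6][C@H:5]1[C@H:1]1C[O:2]1` has two three-membered rings joined through the bond between C1 and C5, with O2 bonded to C1 and O6 bonded to C5. The product `C1[O:6][C@H:1]2C[O:2][C@@H:5]12` has two four-membered rings that share that same carbon-carbon bond, with O2 now on C5 and O6 on C1. Between the two pictures C1-O2 breaks and O6-C5 breaks, while O6-C1 forms and C5-O2 forms. The reacting atoms C1, O2, C5 and O6 make up a ring of four atoms at the transition state.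

The forecaster reasoned that an exchange of two groups over one retained bond should be costly, because the old carbon-oxygen bonds would be partly given up while the new ones would be only partly made. It thought that the two oxygen atoms would have to sit close to each other above the same bond. The forecaster argued that opening the small rings should give some of this cost back, and that the barrier should therefore be of the size it thought usual for exchanges of this kind. The forecaster judged the fused product to be the poorer side in energy. From that, and from the need to reorganise four bonds, it expected a late transition state. The forming C5-O2 bond should then be fairly short there, and the breaking O6-C5 bond was expected to be stretched beyond a normal carbon-oxygen single bond.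

The saddle point and the energies at ωB97X-D3/def2-TZVP are those of the data set of Grambow, Pattanaik and Green: electronic energies in the gas phase, each side as the set optimised it. The set checked that the motion of the imaginary mode fits the bonds that change and reports no path followed down from the saddle point. Bond orders (Wiberg, IAO basis) and IAO charges are ours, at B3LYP-D3(BJ)/def2-SVP on the set's geometries, as is any energy named at that level.

The geometry comes first. In the optimised reactant one finds O6-C5 at 1.42 Å in the reactant, and the product has C5-O2 at 1.43 Å in the product. The saddle point, which has a single imaginary frequency of 889i cm-1, shows C5-O2 at 1.90 Å at the transition state. For this forming bond, the forecast of 1.85 Å for C5-O2 came out 0.05 Å too short, which counts as a hit. The breaking bond at the same carbon appears with O6-C5 at 1.91 Å. The forecast of 2.00 Å for O6-C5 came out 0.09 Å too long, which counts as a hit.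

The other pair of bonds completes the four-membered ring of reacting atoms: O6-C1 at the transition state, 2.00 Å, is longer than C5-O2, 1.90 Å, and C1-O2 at the transition state, 1.85 Å, is shorter than O6-C5, 1.91 Å.

The bond orders say how far each bond has changed. Among the breaking bonds, O6-C5 has made 66% of its change in bond order at the transition state, and C1-O2 has made 62% of its change in bond order. Among the forming bonds, C5-O2 has made 46% of its change in bond order, and O6-C1 has made 40% of its change in bond order. Over all of them, on average the four forming and breaking bonds stand at 54% of their change in bond order. On where the saddle point stands between the two sides, the blind forecast that the transition state would be late does not hold: the transition state is central.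

The energies come next. The computed balance between the two sides is a reaction energy of -2.6 kcal/mol. At this level, the forecaster's guess that the fused product would be the less stable side does not hold. For the back reaction there is a reverse barrier of 84.8 kcal/mol above the product. In the forward direction the calculation finds a barrier above the reactant that comes to 82.2 kcal/mol. Regarding this height, the blind forecast of 50.0 kcal/mol for the barrier came out 32.2 kcal/mol too low.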